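`C[C:4]1=[C:9](C)[C@H:7](c2ccoc2)[C:1]1=O`

C1 is a ketone carbon in a four-membered ring, bonded to C4 on one side and to C7 on the other. C4 and C9, joined by the ring double bond, each carry a methyl group. C7 carries a hydrogen and a furan ring. The step as drawn is `C[C:4]1=[C:9](C)[C@H:7](c2ccoc2)[C:1]1=O>>C[C:4](/[C:9](C)=[CH:7]/c1ccoc1)=[C:1]=O`. As drawn, from left to right, this step is an electrocyclic ring opening of a cyclobutenone to a vinylketene.

Reading the two structures side by side, C1-C7 breaks, C1-C4 rises to a double bond, C9-C7 rises to a double bond and C4-C9 drops to a single bond. The four-membered ring is lost, C1 ends up doubly bonded to both oxygen and C4, and the furan ring stays on C7.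

The saddle point and the minima on both sides were optimised at B3LYP-D3(BJ)/def2-SVP. Every other level here is a single-point energy on those geometries. How far does the barrier differ from level to level, and how high is it at each? What follows is electronic energy at B3LYP-D3(BJ)/def2-SVP in the gas phase wherever nothing else is named, with each barrier counted from the minimum at the reactant end of the path.

The first level to take carries a different basis set and a name close to that of the geometry's own level. Set against B3LYP-D3(BJ)/def2-SVP, B3LYP/6-31G(d)//B3LYP-D3(BJ)/def2-SVP moves the barrier, counted from the minimum at the reactant end of the path, by 0.6 kcal/mol, which counts as about the same, both in electronic energy in the gas phase (this shift includes the effect of dropping the dispersion correction). The next level keeps the basis set of the geometry's own level and has another functional. Set against B3LYP-D3(BJ)/def2-SVP, PBE0-D3(BJ)/def2-SVP//B3LYP-D3(BJ)/def2-SVP raises the barrier, counted from the minimum at the reactant end of the path, by 3.1 kcal/mol, both in electronic energy in the gas phase. The remaining two levels differ in both functional and basis set. Set against B3LYP-D3(BJ)/def2-SVP, M06-2X/6-311+G(d,p)//B3LYP-D3(BJ)/def2-SVP raises the barrier, counted from the minimum at the reactant end of the path, by 3.2 kcal/mol, both in electronic energy in the gas phase. Set against B3LYP-D3(BJ)/def2-SVP, ωB97M-V/def2-TZVP//B3LYP-D3(BJ)/def2-SVP raises the barrier, counted from the minimum at the reactant end of the path, by 4.4 kcal/mol, both in electronic energy in the gas phase.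

Now the barriers themselves, in the same order. The ring opening starts from a barrier of 23.0 kcal/mol in electronic energy above the minimum at the reactant end of the path at B3LYP-D3(BJ)/def2-SVP in the gas phase. The first single-point level assigns the step a barrier of 23.6 kcal/mol in electronic energy above the minimum at the reactant end of the path at B3LYP/6-31G(d)//B3LYP-D3(BJ)/def2-SVP in the gas phase. The second assigns it a barrier of 26.1 kcal/mol in electronic energy above the minimum at the reactant end of the path at PBE0-D3(BJ)/def2-SVP//B3LYP-D3(BJ)/def2-SVP in the gas phase. The third assigns it a barrier of 26.2 kcal/mol in electronic energy above the minimum at the reactant end of the path at M06-2X/6-311+G(d,p)//B3LYP-D3(BJ)/def2-SVP in the gas phase. The fourth assigns it a barrier of 27.4 kcal/mol in electronic energy above the minimum at the reactant end of the path at ωB97M-V/def2-TZVP//B3LYP-D3(BJ)/def2-SVP in the gas phase.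

What separates the two ends of the path, the cyclobutenone and the vinylketene? The geometry's own level gives the step a 3.1 kcal/mol reaction energy in electronic energy between the minima at the two ends of the path at B3LYP-D3(BJ)/def2-SVP in the gas phase. The first single-point level gives it a 4.3 kcal/mol reaction energy in electronic energy between the minima at the two ends of the path at B3LYP/6-31G(d)//B3LYP-D3(BJ)/def2-SVP in the gas phase. The second gives it an 8.4 kcal/mol reaction energy in electronic energy between the minima at the two ends of the path at PBE0-D3(BJ)/def2-SVP//B3LYP-D3(BJ)/def2-SVP in the gas phase. The third gives it a 4.0 kcal/mol reaction energy in electronic energy between the minima at the two ends of the path at M06-2X/6-311+G(d,p)//B3LYP-D3(BJ)/def2-SVP in the gas phase. The fourth gives it a 6.1 kcal/mol reaction energy in electronic energy between the minima at the two ends of the path at ωB97M-V/def2-TZVP//B3LYP-D3(BJ)/def2-SVP in the gas phase.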